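Only the drawn structures, the bonds that change, the level and the medium were open to the forecaster; no number of the calculation was. The step as drawn is `C/[C:7](N)=[CH:3]\[CH2:5][OH:1]>>C[C:7](N)([OH:1])[CH:3]=[CH2:5]`. O1 starts on the methylene end C5 and ends on C7, which also carries a methyl group and an amino group. C5-O1 breaks and C7-O1 forms. C7-C3 drops to a single bond, and C5-C3 rises to a double bond. No hydrogen changes its place in the drawing.

The forecaster judged a shift of this kind to be intrinsically difficult. It pictured a bridged transition state with the oxygen partly bound to C5 and C7 at once. It expected hydroxide character on the oxygen and cationic character on the three-carbon fragment as C5-O1 stretched. The amino group on C7 should stabilise that positive charge strongly and give an iminium-like fragment. The forecaster pictured a tight ion pair of iminium and hydroxide held together by partial bonds. The barrier should then lie below that of a bare hydrocarbon analogue. The forecaster reasoned that charge separation would stay expensive with no solvent to help. It judged the barrier by weighing these two effects against each other. The forecaster reasoned that enamine and hemiaminal would both be stabilised and that the transition state would therefore sit near the middle of the path. The forecaster expected C5-O1 to be stretched and C7-O1 to be somewhat longer, since C7 is more substituted and would already be partly iminium-like.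

Now the calculation. For all that comes next, the level is ωB97M-V/def2-TZVP//B3LYP-D3(BJ)/def2-SVP in the gas phase and the energies are given in electronic energy, unless something else is named; a barrier is counted from the minimum at the reactant end of the path. The calculation gives a 56.2 kcal/mol barrier in electronic energy above the minimum at the reactant end of the path at ωB97M-V/def2-TZVP//B3LYP-D3(BJ)/def2-SVP in the gas phase. The blind forecast of 45.0 kcal/mol for the barrier in electronic energy above the minimum at the reactant end of the path at ωB97M-V/def2-TZVP//B3LYP-D3(BJ)/def2-SVP in the gas phase came out 11.2 kcal/mol too low. The whole step has a reaction energy of -3.6 kcal/mol in electronic energy between the minima at the two ends of the path at ωB97M-V/def2-TZVP//B3LYP-D3(BJ)/def2-SVP in the gas phase.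

The two carbon-oxygen bonds come next. The optimised structures have C5-O1 at 1.43 Å at the reactant end of the path and C5-O1 at 2.19 Å at the transition state. The forecast of 2.05 Å for C5-O1 came out 0.14 Å too short, which counts as a hit. The new bond stands as C7-O1 at 1.43 Å at the product end of the path and C7-O1 at 2.29 Å at the transition state. The forecast of 2.20 Å for C7-O1 came out 0.09 Å too short, which counts as a hit. C5-O1 at the transition state, 2.19 Å, is shorter than C7-O1, 2.29 Å.

Lengths alone leave open how far each bond has changed, and a second measure is needed. Here the charges are IAO charges and the bond orders are of Wiberg's kind, in the IAO basis, at B3LYP-D3(BJ)/def2-SVP. The computed structure shows C7-O1 with a bond order of 0.26 at the transition state and C5-O1 with a bond order of 0.35. In the carbon frame stand C7-C3 with a bond order of 1.27 and C5-C3 with a bond order of 1.58. C7-O1 has covered 27% of the way to its product bond order, and C5-O1 has covered 64% of the way to its product bond order. On average the two forming and breaking bonds stand at 46% of their change in bond order.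

The charges on the three atoms joined by these bonds can be read the same way, each atom at two points. The oxygen has -0.54 e on O1 at the reactant end of the path and -0.79 e on O1 at the transition state. Next come 0.15 e on C7 at the reactant end of the path and 0.28 e on C7 at the transition state. Then come -0.03 e on C5 at the reactant end of the path and -0.12 e on C5 at the transition state.

As to the course of the shift, along the path the bonds change in one stage. The blind forecast that the transition state would be central holds: the transition state is central.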